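Notes to self on this one step, `C/[CH:6]=[CH:9]\C.[H]/N=[C:1](/C)[NH2:2]>>[H]/N=[C:1](/C)[C@H:9](C)[C@H:6](C)[NH2:2]`.

What sits where, read off the drawings. The alkene `C/[CH:6]=[CH:9]\C` has C6 and C9 as its two double-bond carbons; each carries one hydrogen and one methyl group. The other reactant, `[H]/N=[C:1](/C)[NH2:2]`, has C1 at its middle. C1 bears three things: a methyl group, a doubly bonded imine nitrogen that carries one hydrogen, and the amino nitrogen N2 with its two hydrogens. In the product `[H]/N=[C:1](/C)[C@H:9](C)[C@H:6](C)[NH2:2]` the imine unit on C1 and its methyl group are drawn as they were, but C1 is now attached to C9, and N2 sits on C6.

The bookkeeping: C1-C9 forms, N2-C6 forms, C1-N2 breaks. C6-C9 drops to a single bond. The alkene has been slotted in between C1 and N2. The four reacting atoms C1, N2, C6 and C9 make a ring of four atoms at the transition state. No hydrogen changes its place; N2 keeps both of its hydrogens.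

Questions to carry to the saddle point. How close have the two partners come at each of the two new contacts? How stretched is the bond that has to break? Does the making of bonds go hand in hand with the breaking?

Distances to begin with. The calculation gives C1-C9 at 1.87 Å and N2-C6 at 1.93 Å and C1-N2 at 1.55 Å at the transition state.

For how much each bond has changed I need a definition: by bond order is meant the Wiberg bond order in the IAO basis, by charge the IAO charge, at B3LYP-D3(BJ)/def2-SVP on the data set's geometries. On the bond that C1 takes on against the one it gives up, C1-C9 is further along than C1-N2 at the transition state. The shares themselves: C1-C9 has made 55% of its change in bond order at the transition state, and C1-N2 has made 29% of its change in bond order. For the contact at nitrogen, N2-C6 has made 48% of its change in bond order. The alkene bond inside the ring comes out with a bond order of 1.21 for C6-C9. And where does the saddle point stand between the two sides? According to the calculation, the transition state is central.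

Is the four-membered ring polarised? The calculation puts C1 with a charge of 0.26 e at the transition state and N2 with a charge of -0.42 e. On the alkene side it finds C6 with a charge of 0.02 e and C9 with a charge of -0.22 e.

Now the energies, and the convention for them: unless something else is named, an energy here is an electronic energy at B3LYP-D3/TZVP in the gas phase, and a barrier is counted from the separate reactants, each as the data set optimised it on its own. The saddle point and the energies, at B3LYP-D3/TZVP, come from the RGD1 data set, which assigned the saddle point to this reaction with a trained classifier and reports no path followed from it at a DFT level; ours, on the data set's geometries, are the bond orders and charges, at B3LYP-D3(BJ)/def2-SVP.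

How high is the climb? The calculation gives a 61.7 kcal/mol barrier in electronic energy at B3LYP-D3/TZVP in the gas phase (above the separate reactants, each as the data set optimised it on its own). How do the two sides compare? The calculation gives a reaction energy of -9.4 kcal/mol in electronic energy at B3LYP-D3/TZVP in the gas phase (between the molecules of the two sides, each as the data set optimised it on its own). For the way back, pulling the alkene out of the product again, the calculation gives a reverse barrier in electronic energy at B3LYP-D3/TZVP in the gas phase (above the product as the data set optimised it on its own) that comes to 71.1 kcal/mol.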